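Read from the structures as drawn, the case turns on one group. In `Cl[c:7]1o[cH:2][cH:9][cH:5]1` a chlorine sits on C7, the ring carbon bonded to the ring oxygen, and C2, on the other side of that oxygen, carries hydrogen. In `CO[c:7]1o[cH:2][cH:9][cH:5]1` a methoxy group takes the place of the chlorine. The partner in both reactions is `FC(F)C[CH:8]=[O:4]`, an aldehyde with the carbonyl carbon C8, the oxygen O4 and a difluoroethyl group on C8. The chloro reaction is drawn as `Cl[c:7]1o[cH:2][cH:9][cH:5]1.FC(F)C[CH:8]=[O:4]>>FC(F)C[C@H:8]1[C@@H:2]2O[C@@:7](Cl)([CH:5]=[CH:9]2)[O:4]1`, and the methoxy reaction as `CO[c:7]1o[cH:2][cH:9][cH:5]1.FC(F)C[CH:8]=[O:4]>>CO[C@:7]12O[C@H:2]([CH:9]=[CH:5]1)[C@H:8](CC(F)F)[O:4]2`. Two bonds form, C2-C8 and C7-O4. C8-O4 drops to a single bond, C2-C9 and C5-C7 drop to single bonds, and C9-C5 rises to a double bond. The varied group stands on C7, an atom that gains a bond.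

From these structures the forecaster reasoned that the ring would act as the diene and the carbonyl group as the dienophile. It reasoned that C2 should reach C8 while O4 had yet to close on C7, so that positive character would build on C7. The forecaster expected a methoxy group to support that positive character strongly and to raise the occupied orbital of the ring. The chlorine should stabilise C7 much less, and it should also make the ring less reactive. The forecaster concluded that the methoxy member would have the lower barrier, and that the gap would be clear.

Unless something else is named, barriers are counted from the separated molecules and given in electronic energy, in the gas phase, at ωB97M-V/def2-TZVP//B3LYP-D3(BJ)/def2-SVP. The members are compared by their endo transition states, and the exo ones are left out. On the direction of the effect, the blind forecast that the methoxy member would have the lower barrier holds: the barrier in electronic energy above the separated molecules at ωB97M-V/def2-TZVP//B3LYP-D3(BJ)/def2-SVP in the gas phase for the methoxy member, 12.7 kcal/mol, is lower than that for the chloro member, 23.3 kcal/mol. The blind forecast of 4.0 kcal/mol for the gap by which the methoxy member would lie below the other, both barriers taken in electronic energy above the separated molecules at ωB97M-V/def2-TZVP//B3LYP-D3(BJ)/def2-SVP in the gas phase, came out 6.6 kcal/mol too small. In the calculation, the barrier in electronic energy above the separated molecules at ωB97M-V/def2-TZVP//B3LYP-D3(BJ)/def2-SVP in the gas phase of the chloro member lies 10.6 kcal/mol above that of the methoxy member.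

Now the two transition states. The group stands on C7, and the bond to ask about next is C7-O4. By bond order is meant the Wiberg bond order in the IAO basis, at B3LYP-D3(BJ)/def2-SVP. In the computed structures, C7-O4 at the transition state of the chloro member, 2.05 Å, is shorter than that bond at the transition state of the methoxy member, 2.19 Å. In terms of bond order, the share of its change in bond order that C7-O4 has made at the transition state of the methoxy member, 26%, is smaller than that at the transition state of the chloro member, 36%. C2 stands across the ring oxygen from the varied group, and the other new bond starts there. For that bond, the two members are about the same in the C2-C8 distance and the share of its change in bond order that C2-C8 has made, all at the transition state. Within each member the two new bonds can be set side by side: C2-C8 is further along than C7-O4 at the transition state of the chloro member, and C2-C8 is further along than C7-O4 at the transition state of the methoxy member. As for the place on the path, the transition state is central in both members. At the end of the step, the reaction energy in electronic energy between the separate, relaxed molecules of the two sides at ωB97M-V/def2-TZVP//B3LYP-D3(BJ)/def2-SVP in the gas phase for the chloro member, -2.8 kcal/mol, is higher than that for the methoxy member, -8.2 kcal/mol. For a second reading of the two barriers, the barrier in electronic energy above the separated molecules at B3LYP-D3(BJ)/def2-SVP in the gas phase for the chloro member, 20.5 kcal/mol, is higher than that for the methoxy member, 10.4 kcal/mol.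

How does the barrier sit beside the C7-O4 distance at the transition state in this pair?

In this pair the lower barrier in electronic energy above the separated molecules at ωB97M-V/def2-TZVP//B3LYP-D3(BJ)/def2-SVP in the gas phase goes with the longer C7-O4 distance at the transition state.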